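`Fc1cccc([C:1]#[N+:8][O-:3])c1.C[C:2](C)=[CH2:6]`

The reacting atoms make a ring of five at the transition state: C1, N8 and O3 come from one molecule, C2 and C6 from the other. The first molecule is `Fc1cccc([C:1]#[N+:8][O-:3])c1`, in which C1 carries the fluorinated phenyl ring and is drawn with a triple bond to N8, while N8 bears a formal positive charge and O3 a formal negative one. The second is `C[C:2](C)=[CH2:6]`, where C2 holds two methyl groups and C6 is a methylene end.

What has to happen is read off the product, `C[C:2]1(C)[C:1](c2cccc(F)c2)=[N:8][O:3][CH2:6]1`. C1-C2 forms and O3-C6 forms, which closes the ring. C1-N8 drops to a double bond, and C2-C6 drops to a single bond. In this product the carbon with the two methyl groups is joined to the carbon that bears the aryl ring, and the methylene carbon is joined to oxygen.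

Three questions are open. How many stages does the path have? Where on it does the transition state lie, and how high? How do the two new bonds stand at each point that is looked at?

Two conventions come in beforehand. For every statement on how far a bond has come, bond orders are Wiberg bond orders in the IAO basis. For the energies, unless something else is named, an energy here is an electronic energy at B3LYP-D3(BJ)/def2-SVP in the gas phase, and a barrier is counted from the complex of the two partners.

On the number of stages, the path has a single stage.

Now the path itself, starting at the reactant end. The things to look at are the two gaps across which the ring closes, from C1 to C2 and from O3 to C6, and the energy that goes with them. In the calculation, 25% into the stretch of the path in which the bonds change, the electronic energy at B3LYP-D3(BJ)/def2-SVP in the gas phase stands at 19.2 kcal/mol above the complex of the two partners; C1-C2 is 2.35 Å long (bond order 0.18), O3-C6 is 2.32 Å long (0.17).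

Where is the top of the profile? According to the computed path, the transition state lies at 35% of the stretch of the path in which the bonds change. By the measure of bond change, judged by how far the bond changes have come, the transition state is early.

How high is it? At the saddle point the calculation finds a 20.3 kcal/mol barrier in electronic energy above the complex of the two partners at B3LYP-D3(BJ)/def2-SVP in the gas phase. A single-point energy on the same geometry yields a 22.4 kcal/mol barrier in electronic energy above the complex of the two partners at ωB97M-V/def2-TZVP//B3LYP-D3(BJ)/def2-SVP in the gas phase.

At which place does each new bond reach its midpoint? For the carbon-carbon bond, C1-C2 is half changed at 49% of the stretch of the path in which the bonds change. For the oxygen-carbon bond, O3-C6 is half changed at 52% of that stretch.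

What remains is the product end of the stretch. The same two distances are the ones to watch there, with their bond orders, and the energy is again counted from the same zero. At that end, 99% into the stretch of the path in which the bonds change, the electronic energy at B3LYP-D3(BJ)/def2-SVP in the gas phase stands at 22.1 kcal/mol below the complex of the two partners; C1-C2 is 1.61 Å long (bond order 0.92), O3-C6 is 1.58 Å long (0.87).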